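In `C[S@@:6](=O)[O:1][CH2:8][C:3](Oc1ccccc1)=[CH2:4]>>C[S@:6](=O)([CH2:4][C:3](Oc1ccccc1)=[CH2:8])=[O:1]`, the left side has a methyl group and an oxo oxygen on S6, O1 bridging S6 to the methylene carbon C8, and a phenoxy group on C3, the carbon next to C8. The step drawn here, read from left to right, is a [2,3] rearrangement of an allyl sulfinate to an allyl sulfone. The allyl sulfinate has three groups on S6 as drawn: the methyl group, the oxo oxygen and O1. Its allyl chain runs from C8 through C3 to C4, a methylene end joined to C3 by a double bond. Counting from S6 through O1 to the far end gives the five reacting atoms, and at the transition state they form a ring of five atoms. The allyl sulfone on the right has four groups on S6, and C4 is one of them. C4-S6 is the new bond, and C8-O1 breaks. O1 keeps S6 as its only partner, and O1-S6 rises to a double bond, giving S6 two oxo oxygens. In the carbon chain, C4-C3 drops to a single bond and C3-C8 rises to a double bond. C8 is the methylene end of the product, and C4 is a methylene carbon between S6 and C3.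

Reaction energies are differences between the reactant and the product, each at its lowest located minimum; the energies are electronic, in the gas phase; the geometries come from B3LYP-D3(BJ)/def2-SVP and stay the same at both levels. From M06-2X/def2-TZVP to ωB97M-V/def2-TZVP this step's reaction energy goes from -11.2 kcal/mol to -13.2 kcal/mol; the shift is -2.0 kcal/mol. Within the class, over 97 counted steps, shifts run from -2.4 kcal/mol to -1.8 kcal/mol in eight cases of ten, with a median of -2.1 kcal/mol; among those counted, this step lies inside that span. Given a further step of the class, its reaction energy at M06-2X/def2-TZVP less 2.1 kcal/mol stands for the one at ωB97M-V/def2-TZVP, give or take 0.3 kcal/mol, as far as that span reaches from the median; such a margin covers the move from one level to the other and says nothing of the error left at the second. Applied to this step, the rule turns -11.2 kcal/mol into -13.3 kcal/mol (less 2.1 kcal/mol); at ωB97M-V/def2-TZVP the calculation gives -13.2 kcal/mol, a gap of 0.1 kcal/mol, inside the margin.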